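`CC(C)C/[C:4]([CH:9]=[CH2:2])=[CH:5]/[C:7](C)=[C:8]=O`

C8-C2 is the one bond that has to be made, and the step as drawn is `CC(C)C/[C:4]([CH:9]=[CH2:2])=[CH:5]/[C:7](C)=[C:8]=O>>CC(C)C[C:4]1=[CH:9][CH2:2][C:8](=O)[C:7](C)=[CH:5]1`. The step drawn here, read from left to right, is a six-electron ring closure of a dienylketene to a cyclohexa-2,4-dienone. No bond has to break outright in the drawing, but the double bonds have to move. C8-C7 drops to a single bond, C5-C4 drops to a single bond and C9-C2 drops to a single bond. C7-C5 rises to a double bond and C4-C9 rises to a double bond. As drawn, the oxygen on C8 keeps its double bond and ends up as a ketone. Reading along the chain, the carbons run C8, C7, C5, C4, C9, C2, so joining the two ends closes a ring. The product `C[C:7]1=[CH:5][C:4](CC(C)C)=[CH:9][CH2:2][C:8]1=O` carries a six-membered ring. C7 keeps its methyl group and C4 keeps its branched side chain, and both groups end up on the ring. C2 starts as the bare methylene end of the chain and stays a methylene, now sitting between C9 and C8. C5 and C9 each carry one hydrogen on both sides of the arrow.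

What a chemist planning this closure wants from the calculation is plain: where the transition state lies, how high the climb is and what the step gives back in energy. For the numbers, the level is B3LYP-D3(BJ)/def2-SVP in the gas phase and the energies are given in electronic energy, unless something else is named; a barrier is counted from the minimum at the reactant end of the path. For the bonds, by bond order is meant the Wiberg bond order in the IAO basis.

The two atoms to watch are C8 and C2, the ends of the chain. At 24% of the stretch of the path in which the bonds change the electronic energy at B3LYP-D3(BJ)/def2-SVP in the gas phase is 5.1 kcal/mol above the minimum at the reactant end of the path, with C8-C2 at 2.40 Å (bond order 0.14). Where does the transition state lie? The transition state lies at 37% of the stretch of the path in which the bonds change. How high is the climb to it? The calculation gives a barrier in electronic energy above the minimum at the reactant end of the path at B3LYP-D3(BJ)/def2-SVP in the gas phase that comes to 6.0 kcal/mol. Right beside it stands a barrier in electronic energy above the minimum at the reactant end of the path at ωB97M-V/def2-TZVP//B3LYP-D3(BJ)/def2-SVP in the gas phase that comes to 9.5 kcal/mol. How far has the bond change come at that point? Judged by how far the bond change has come at the transition state, 25% (under 40% early, over 60% late), the transition state is early; the per cent of the stretch says where it lies on the way, which is another measure. The path runs in one stage.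

Again the atoms to look at are C8 and C2, now on the product side of the transition state. At 72% of the stretch of the path in which the bonds change the electronic energy at B3LYP-D3(BJ)/def2-SVP in the gas phase is 8.8 kcal/mol below the minimum at the reactant end of the path, with C8-C2 at 1.88 Å (bond order 0.74). At 72% of that stretch the path is not yet at its end: the energy there lies 27.5 kcal/mol above the minimum at the product end of the path. The step comes out with a reaction energy of -36.3 kcal/mol in electronic energy between the minima at the two ends of the path at B3LYP-D3(BJ)/def2-SVP in the gas phase.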